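Which bonds have to be made and broken in `C[C:4](C)=[S+:3][O-:2].[CH:7]#[CH:9]>>C[C:4]1(C)[S:3][O:2][CH:9]=[CH:7]1`, and what sits at the reacting atoms?

The step drawn here, read from left to right, is a 1,3-dipolar cycloaddition of a sulfine (a thiocarbonyl oxide) to an alkyne.

Two bonds have to be made, C4-C7 and O2-C9, and the drawing shows none broken outright. C4-S3 drops to a single bond, and C7-C9 drops to a double bond. On the left stands `C[C:4](C)=[S+:3][O-:2]`, in which C4 carries two methyl groups and a double bond to S3; S3 bears the formal positive charge and is joined to O2, which bears the formal negative charge. Its partner is ethyne, `[CH:7]#[CH:9]`, whose carbons C7 and C9 are joined by a triple bond and carry one hydrogen each. The product `C[C:4]1(C)[CH:7]=[CH:9][O:2][S:3]1` is one neutral five-membered ring holding S3 and O2 side by side, with a formal charge on neither.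

The geometries come from B3LYP-D3(BJ)/def2-SVP and stay the same at both levels; reaction energies are differences between the separate, relaxed molecules of the two sides; electronic energies in the gas phase are used throughout. At B3LYP-D3(BJ)/def2-SVP this step's reaction energy is -60.5 kcal/mol; at ωB97M-V/def2-TZVP it is -48.5 kcal/mol: the reaction energy shifts by +12.0 kcal/mol. Within the class, over 679 counted steps, shifts run from +9.0 kcal/mol to +13.7 kcal/mol in eight cases of ten, with a median of +11.6 kcal/mol; this step is among those counted and lies inside that span. With a further step of this class in hand, the estimate of the reaction energy at ωB97M-V/def2-TZVP is the value at B3LYP-D3(BJ)/def2-SVP plus 11.6 kcal/mol; 2.6 kcal/mol is the margin, as far as that span reaches from the median; the margin is on the shift between the two levels alone, not on how accurate either level is. Worked on this step, -60.5 kcal/mol plus 11.6 kcal/mol makes -48.9 kcal/mol, against -48.5 kcal/mol at ωB97M-V/def2-TZVP; the two values lie 0.4 kcal/mol apart, inside the margin.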